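`F[C:3]F.COC(=O)C[C:9](C)=[CH2:5]`

Two bonds have to be made in this step, C3-C5 and C3-C9, and you can read them straight off the drawing: `F[C:3]F.COC(=O)C[C:9](C)=[CH2:5]>>COC(=O)C[C@:9]1(C)[C:3](F)(F)[CH2:5]1`. No bond is drawn as broken, and C5-C9 drops to a single bond. As drawn, from left to right, this step is an addition of a singlet carbene to an alkene (cyclopropanation). Partner A is `F[C:3]F`, which bears C3, and partner B is `[CH2:5]=[C:9](C)CC(=O)OC`, which bears C5 and C9.

Now look at what surrounds the reacting atoms. C3 carries two fluorine atoms and nothing else. C5 is a plain methylene end. C9 carries a methyl group and a methylene link to the ester group. The product holds a three-membered ring. So what do you want to know? How do the two new bonds stand at the transition state, which partner gives electrons, and what does the whole thing cost?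

Start with the geometry. The optimised saddle point has C3-C5 at 1.97 Å and C3-C9 at 2.57 Å at the transition state. Compare the finished ring, with C3-C5 measuring 1.48 Å at the product end of the path and C3-C9 measuring 1.49 Å.

How far has each bond come? You need a yardstick here: charges are IAO charges and bond orders are Wiberg bond orders in the IAO basis, at B3LYP-D3(BJ)/def2-SVP. The bond order of C3-C9 at the transition state, 0.31, is smaller than that of C3-C5, 0.46. On the scale from reactant to product, C3-C5 stands at 44% of its change in bond order at the transition state, and C3-C9 stands at 30% of its change in bond order. And the old double bond? C5-C9 has a C5-C9 bond order of 1.48. The two forming bonds have made 37% of their change in bond order on average. Where does that place the saddle point, and is there any intermediate on the way? This is an early transition state, and the path runs in one stage.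

Which way do the electrons go? In the calculation, partner B has given up 0.18 e of charge at the transition state, and partner A has taken up 0.18 e of charge at the transition state. Now compare the two possible pairings of frontier orbitals. The gap from the HOMO of partner B to the LUMO of partner A at B3LYP-D3(BJ)/def2-SVP, 4.4 eV, is smaller than the gap from the HOMO of partner A to the LUMO of partner B at B3LYP-D3(BJ)/def2-SVP, 8.1 eV.

Next, what does it cost to bend each partner into shape? For the energies, take the setting, unless another is named: electronic energy, B3LYP-D3(BJ)/def2-TZVP//B3LYP-D3(BJ)/def2-SVP, the gas phase, with a barrier measured from the separated molecules. The electronic distortion energy of partner B at B3LYP-D3(BJ)/def2-SVP in the gas phase, 5.7 kcal/mol, is larger than that of partner A, 1.5 kcal/mol. Set against that cost, the calculation finds an electronic interaction energy of -8.3 kcal/mol between the two distorted partners at the transition state at B3LYP-D3(BJ)/def2-SVP in the gas phase.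

So how high is the barrier? The step has a barrier of 2.9 kcal/mol above the separated molecules, in electronic energy at B3LYP-D3(BJ)/def2-TZVP//B3LYP-D3(BJ)/def2-SVP in the gas phase. And where does the step end? Its end point lies at a -47.6 kcal/mol reaction energy between the separate, relaxed molecules of the two sides, in electronic energy at B3LYP-D3(BJ)/def2-TZVP//B3LYP-D3(BJ)/def2-SVP in the gas phase.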